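On the left of `COC(=O)[C:5]1=[CH:4][CH:8]=[CH:9][C@H:2]1[SiH3:6]>>COC(=O)[C@:5]1([SiH3:6])[CH:4]=[CH:8][CH:9]=[CH:2]1` a silyl group sits on C2 and an ester group sits on the neighbouring ring carbon C5. The ring has five carbons. C2 also carries a hydrogen, C5 carries none, and the two ring double bonds are C5-C4 and C8-C9. On the right the silyl group and the ester group share C5, and C2 still has its hydrogen. The silyl group is the only thing that has left its carbon, and the ester group stays where it was.

Reading the bonds one at a time: Si6-C2 breaks and Si6-C5 forms. C2-C9 and C4-C8 each rise to a double bond, and C5-C4 and C8-C9 each drop to a single bond. C5 goes from three neighbours to four, and C2 goes from four neighbours to three. The step drawn here, read from left to right, is a [1,5]-sigmatropic shift of a silyl group around a cyclopentadiene ring.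

The drawing tells me which bonds change, and it gives me no height for the step. How high is the barrier, and how far does that number differ from one level to another? The calculation located the saddle point and the minima on both sides at B3LYP-D3(BJ)/def2-SVP, and every other level here is a single point on those structures.

Barriers are counted from the reactant at its lowest located minimum; unless something else is named they are given in electronic energy, in the gas phase, at B3LYP-D3(BJ)/def2-SVP. The reference figure for this step is a 16.0 kcal/mol barrier in electronic energy above the reactant at its lowest located minimum at B3LYP-D3(BJ)/def2-SVP in the gas phase. Swap only the basis set and the saddle point carries a 16.1 kcal/mol barrier in electronic energy above the reactant at its lowest located minimum at B3LYP-D3(BJ)/6-31G(d)//B3LYP-D3(BJ)/def2-SVP in the gas phase. A second functional on the original basis set gives a 13.6 kcal/mol barrier in electronic energy above the reactant at its lowest located minimum at PBE0-D3(BJ)/def2-SVP//B3LYP-D3(BJ)/def2-SVP in the gas phase. Two further levels bring a new functional and a new basis set at once. The first of them gives a 12.8 kcal/mol barrier in electronic energy above the reactant at its lowest located minimum at M06-2X/def2-TZVP//B3LYP-D3(BJ)/def2-SVP in the gas phase. The other gives a 15.1 kcal/mol barrier in electronic energy above the reactant at its lowest located minimum at ωB97X-D/def2-TZVP//B3LYP-D3(BJ)/def2-SVP in the gas phase.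

What about the two end points of the step? The reference figure here is a reaction energy in electronic energy between the separate, relaxed molecules of the two sides at B3LYP-D3(BJ)/def2-SVP in the gas phase that comes to 6.6 kcal/mol. The swap of basis set gives a reaction energy in electronic energy between the separate, relaxed molecules of the two sides at B3LYP-D3(BJ)/6-31G(d)//B3LYP-D3(BJ)/def2-SVP in the gas phase that comes to 6.5 kcal/mol. The second functional on the original basis set gives a reaction energy in electronic energy between the separate, relaxed molecules of the two sides at PBE0-D3(BJ)/def2-SVP//B3LYP-D3(BJ)/def2-SVP in the gas phase that comes to 6.1 kcal/mol. The final two levels give a reaction energy in electronic energy between the separate, relaxed molecules of the two sides at M06-2X/def2-TZVP//B3LYP-D3(BJ)/def2-SVP in the gas phase that comes to 4.8 kcal/mol and a reaction energy in electronic energy between the separate, relaxed molecules of the two sides at ωB97X-D/def2-TZVP//B3LYP-D3(BJ)/def2-SVP in the gas phase that comes to 5.6 kcal/mol.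

How far does each level sit from the reference barrier? Taking the basis-set swap to begin with, set against B3LYP-D3(BJ)/def2-SVP, B3LYP-D3(BJ)/6-31G(d)//B3LYP-D3(BJ)/def2-SVP moves the barrier, counted from the reactant at its lowest located minimum, by 0.1 kcal/mol, which counts as about the same, both in electronic energy in the gas phase. For the second functional on the original basis set, set against B3LYP-D3(BJ)/def2-SVP, PBE0-D3(BJ)/def2-SVP//B3LYP-D3(BJ)/def2-SVP lowers the barrier, counted from the reactant at its lowest located minimum, by 2.4 kcal/mol, both in electronic energy in the gas phase. Of the final two levels, the first comes out like this: set against B3LYP-D3(BJ)/def2-SVP, M06-2X/def2-TZVP//B3LYP-D3(BJ)/def2-SVP lowers the barrier, counted from the reactant at its lowest located minimum, by 3.2 kcal/mol, both in electronic energy in the gas phase. And for the remaining level, set against B3LYP-D3(BJ)/def2-SVP, ωB97X-D/def2-TZVP//B3LYP-D3(BJ)/def2-SVP moves the barrier, counted from the reactant at its lowest located minimum, by 0.9 kcal/mol, which counts as about the same, both in electronic energy in the gas phase.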